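`CC(=O)C[N+:3]([B-:1](F)(F)[CH2:2][CH:5]=[CH2:4])=[CH2:7]`

The bonds C4-C7 and C2-B1, the one to be made and the other to be broken, carry their labels in `CC(=O)C[N+:3]([B-:1](F)(F)[CH2:2][CH:5]=[CH2:4])=[CH2:7]>>CC(=O)C[N:3]([B:1](F)F)[CH2:7][CH2:4][CH:5]=[CH2:2]`. As drawn, from left to right, this step is a transfer of the allyl group from boron to the imine carbon within the adduct of an allylborane with an imine, over a ring of six, giving an aminoborane. The reactant has a formal negative charge on B1, which carries two fluorine atoms, the methylene carbon C2 of the allyl group and N3. N3 has the formal positive charge and carries B1, the methylene carbon C7 through a double bond, and a methylene carbon bearing an acetyl group. In the allyl group, C2 is joined to the methine carbon C5, and C5 to the terminal methylene carbon C4 by a double bond. The product has no formal charges: B1 is bonded to two fluorine atoms and N3, and a chain runs from C7 through C4 and C5 to the terminal carbon C2. C5-C2 rises to a double bond, C4-C5 drops to a single bond, and N3-C7 drops to a single bond. At the saddle point the six atoms B1, C2, C5, C4, C7 and N3 form a ring in a boat shape. The level is B3LYP-D3(BJ)/def2-SVP throughout, and the kind of energy is electronic; a barrier is counted from the reactant at its lowest located minimum; every structure stays as optimised in the gas phase; a solvent model changes the energy alone. This step has a barrier of 12.6 kcal/mol in the gas phase and one of 14.7 kcal/mol in a conductor-like polarizable continuum model of acetonitrile: a change of +2.1 kcal/mol. Taking the 81 counted steps of the class together, the barrier shifts by a median of +2.1 kcal/mol, in eight of ten steps by +0.9 kcal/mol to +3.2 kcal/mol; this step, itself counted, lies within that span. When a further step of the class is taken up, its barrier in the gas phase plus 2.1 kcal/mol stands for the one in the conductor-like model of acetonitrile, in most cases within 1.2 kcal/mol (so far does the span reach from its median); the margin speaks of the shift alone and leaves open whether the continuum model is right; more than half of the median shift is margin here (1.2 kcal/mol of 2.1 kcal/mol): the direction carries to a further step, the size much less so. For the step at hand, 12.6 kcal/mol plus 2.1 kcal/mol gives 14.7 kcal/mol, the very value computed in the conductor-like model of acetonitrile, to the tenth; without the 2.1 kcal/mol of the rule the gap is 2.1 kcal/mol.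

How often such an estimate holds was counted on some computed cases of the class; for further cases it may hold less often.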